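Notes to self, one step, forecast against calculation. All the forecaster could see: the drawn structures, the bonds that change, the level and the medium. Hidden from it: every number of the calculation, every length, bond order and energy further down.

The reaction as drawn: `CC[C:7]#[N+:4][N-:1]C.C[C:9](C1CC1)=[CH2:6]>>CC[C:7]1=[N:4][N:1](C)[C@@:9](C)(C2CC2)[CH2:6]1`. As drawn, from left to right, this step is a 1,3-dipolar cycloaddition of a nitrile imine to an alkene. Partner A is `CC[C:7]#[N+:4][N-:1]C`, which bears N1, N4 and C7, and partner B is `[CH2:6]=[C:9](C)C1CC1`, which bears C6 and C9.

Reading the drawing atom by atom. In partner A, C7 carries an ethyl group and is drawn triple to N4, which bears a formal plus charge. N4 is joined to N1, which bears a formal minus charge and a methyl group. In partner B, C6 is the methylene end of the double bond, and C9 carries a methyl group and a cyclopropyl group. Two bonds form: C7-C6 and N1-C9. C6-C9 drops to a single bond, and C7-N4 is drawn double in the product. The new ring holds C7, N4, N1, C9 and C6.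

Now the forecaster's reasoning from those structures. The forecaster reasoned that C7 was the electrophilic end of the dipole. It reasoned that C7 would bond to the methylene carbon C6, which it thought carried the larger alkene coefficient. The forecaster thought that N1 was the smaller, more distant terminus and that it would pair with the substituted C9. The forecaster expected C7-C6 to be the shorter forming bond at the transition state and N1-C9 the longer. On the barrier, the forecaster reasoned that the methyl and cyclopropyl groups would help by raising the alkene's donor orbital. It thought that the substituents at C9 and on the dipole would push the barrier up somewhat. The forecaster judged the height of the gas-phase electronic barrier from these two pulls. The forecaster expected an early transition state with long forming bonds and a dipole only slightly bent. It reasoned that much of the energy release would come past the saddle point.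

On to the calculation. How far apart are the reacting atoms at the saddle point? The optimised structure has a C7-C6 distance of 2.32 Å at the transition state. The forecast of 2.22 Å for C7-C6 was 0.10 Å too short, which counts as a hit. For the other new bond, the same structure has an N1-C9 distance of 2.51 Å. The forecast of 2.55 Å for N1-C9 was 0.04 Å too long, which counts as a hit. For scale, the path closes on a C7-C6 distance of 1.51 Å at the product end of the path and an N1-C9 distance of 1.50 Å.

How far have the bonds come by the saddle point? The bond orders are of Wiberg's kind, in the IAO basis and the charges are IAO charges, at B3LYP-D3(BJ)/def2-SVP. The new bonds stand at C7-C6 with a bond order of 0.25 at the transition state and N1-C9 with a bond order of 0.18. Inside the partners the saddle point carries C7-N4 with a bond order of 2.09, C6-C9 with a bond order of 1.65 and N4-N1 with a bond order of 1.42. Between the partners, partner A has given up 0.03 e of charge at the transition state and partner B has taken up 0.03 e of charge at the transition state. As a share of the whole change, C7-C6 has made 24% of its change in bond order at the transition state, and N1-C9 has made 18% of its change in bond order. The two forming bonds have made 21% of their change in bond order on average. The pair comes with a synchronicity of 0.86 at the transition state. The path runs in one stage. The blind forecast that the transition state would be early holds: this is an early transition state.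

Energies next, and here the convention needs fixing: the level is ωB97M-V/def2-TZVP//B3LYP-D3(BJ)/def2-SVP in the gas phase, the energies are given in electronic energy and a barrier is counted from the separated molecules, unless something else is named. Across the whole step the calculation has a reaction energy that comes to -69.6 kcal/mol between the separate, relaxed molecules of the two sides, in electronic energy at ωB97M-V/def2-TZVP//B3LYP-D3(BJ)/def2-SVP in the gas phase.

What does it cost to bring the partners into shape? The electronic distortion energy of partner A at B3LYP-D3(BJ)/def2-SVP in the gas phase, 9.8 kcal/mol, is larger than that of partner B, 4.1 kcal/mol. With the interaction included, the 9.8 kcal/mol of electronic energy to distort partner A, the 4.1 kcal/mol of electronic energy to distort partner B and the electronic interaction energy of -11.8 kcal/mol between them add up to the barrier of 2.1 kcal/mol in electronic energy above the separated molecules at B3LYP-D3(BJ)/def2-SVP in the gas phase.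

Now the effect of a continuum medium. At B3LYP-D3(BJ)/def2-SVP, in electronic energy, the SMD (solvation model based on density) continuum model of toluene in place of the gas phase raises the barrier, counted from the separated molecules, by 1.4 kcal/mol. At B3LYP-D3(BJ)/def2-SVP, in electronic energy, the SMD (solvation model based on density) continuum model of acetonitrile in place of the gas phase raises the barrier, counted from the separated molecules, by 2.0 kcal/mol.

Back in the gas phase, how high is the step across the levels? On the geometries optimised at B3LYP-D3(BJ)/def2-SVP, the saddle point's and those of the minima on both sides, the barrier in electronic energy above the separated molecules in the gas phase comes to 2.1 kcal/mol at B3LYP-D3(BJ)/def2-SVP, 4.3 kcal/mol at M06-2X/6-31G(d), 2.1 kcal/mol at PBE0-D3(BJ)/def2-SVP, 4.6 kcal/mol at PBE0-D3(BJ)/def2-TZVP and 6.1 kcal/mol at ωB97M-V/def2-TZVP. The blind forecast of 11.0 kcal/mol for the barrier in electronic energy above the separated molecules at ωB97M-V/def2-TZVP//B3LYP-D3(BJ)/def2-SVP in the gas phase was 4.9 kcal/mol too high.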